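We start from the left side of `CCC(=O)[C:3]1=[CH:6][C:7](=O)[C@@H:5]1Cl>>CCC(=O)/[C:3]([CH:6]=[C:7]=O)=[CH:5]\Cl` and read what sits on the reacting atoms. C3 carries the propanoyl group, with its ketone carbonyl attached directly to the ring. C6, its neighbour across the ring double bond, carries a hydrogen. C7 is the ring carbonyl carbon, and C5 carries a chlorine and a hydrogen. The ring has four members, closed by C3, C6, C7 and C5. On the right side that ring is open: C7-C5 breaks, C7-C6 rises to a double bond, C3-C5 rises to a double bond, and C6-C3 drops to a single bond. The chlorine stays on C5, and C7 keeps its oxygen.

As drawn, from left to right, this step is an electrocyclic ring opening of a cyclobutenone to a vinylketene.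

We have the saddle point and the minima on both sides as optimised at B3LYP-D3(BJ)/def2-SVP in the gas phase, and each further level we take up is a single point on those geometries. Two questions stand on the board. How high is the barrier at the level of the geometry, and what reaction energy comes with it? And what do the other levels give for this same saddle point?

Energies are given in electronic energy at B3LYP-D3(BJ)/def2-SVP in the gas phase, unless something else is named, and a barrier is counted from the reactant at its lowest located minimum. For this step, the calculation gives a 22.0 kcal/mol barrier in electronic energy above the reactant at its lowest located minimum at B3LYP-D3(BJ)/def2-SVP in the gas phase. Alongside it we have a reaction energy in electronic energy between the separate, relaxed molecules of the two sides at B3LYP-D3(BJ)/def2-SVP in the gas phase that comes to -4.5 kcal/mol.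

We turn to the next level. Which barrier comes with it? On those same geometries we arrive at a 22.4 kcal/mol barrier in electronic energy above the reactant at its lowest located minimum at B3LYP/def2-SVP//B3LYP-D3(BJ)/def2-SVP in the gas phase. For the two sides of the step we write down a reaction energy in electronic energy between the separate, relaxed molecules of the two sides at B3LYP/def2-SVP//B3LYP-D3(BJ)/def2-SVP in the gas phase that comes to -4.0 kcal/mol. Set against B3LYP-D3(BJ)/def2-SVP, B3LYP/def2-SVP//B3LYP-D3(BJ)/def2-SVP moves the barrier, counted from the reactant at its lowest located minimum, by 0.4 kcal/mol, which counts as about the same, both in electronic energy in the gas phase.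

Two levels remain. On the same geometries, the first of them brings a 24.4 kcal/mol barrier in electronic energy above the reactant at its lowest located minimum at M06-2X/def2-TZVP//B3LYP-D3(BJ)/def2-SVP in the gas phase. Beside that barrier stands a reaction energy in electronic energy between the separate, relaxed molecules of the two sides at M06-2X/def2-TZVP//B3LYP-D3(BJ)/def2-SVP in the gas phase that comes to -3.7 kcal/mol. Set against B3LYP-D3(BJ)/def2-SVP, M06-2X/def2-TZVP//B3LYP-D3(BJ)/def2-SVP raises the barrier, counted from the reactant at its lowest located minimum, by 2.4 kcal/mol, both in electronic energy in the gas phase.

What remains on the board is the last level. On those geometries it delivers a 25.5 kcal/mol barrier in electronic energy above the reactant at its lowest located minimum at ωB97M-V/def2-TZVP//B3LYP-D3(BJ)/def2-SVP in the gas phase. With it we note a reaction energy in electronic energy between the separate, relaxed molecules of the two sides at ωB97M-V/def2-TZVP//B3LYP-D3(BJ)/def2-SVP in the gas phase that comes to -0.5 kcal/mol. Set against B3LYP-D3(BJ)/def2-SVP, ωB97M-V/def2-TZVP//B3LYP-D3(BJ)/def2-SVP raises the barrier, counted from the reactant at its lowest located minimum, by 3.6 kcal/mol, both in electronic energy in the gas phase.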